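Bonds to account for in `c1ccc([NH2+:4][BH3-:3])cc1.C[N:1]=[CH2:8]>>c1ccc([NH:4][BH2:3])cc1.C[NH:1][CH3:8]`: H4-N1 and H3-C8 form, H4-N4 and B3-H3 break. As drawn, from left to right, this step is a transfer of two hydrogens from an amine borane to an imine. Partner A is `[BH3-:3][NH2+:4]c1ccccc1`, which bears N4, B3, H4 and H3, and partner B is `[CH2:8]=[N:1]C`, which bears N1 and C8.

Reading the drawing: H4 sits on N4, which also carries the phenyl ring and the formal plus charge, and H3 sits on B3, which carries the formal minus charge. On partner B, N1 carries a methyl group and C8 is a methylene end, joined by a double bond. H4 goes over to N1, H3 goes over to C8, and C8-N1 drops to a single bond. N4 and B3 stay joined on both sides of the arrow.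

Open points: does this happen in a single passage over one saddle point, or is there an intermediate on the way? How far has each hydrogen travelled at the top? Which of the two moves ahead of the other? What does each partner pay to get into shape?

The path runs in one stage. The optimised structure has H4-N1 at 1.22 Å and H3-C8 at 1.86 Å and H4-N4 at 1.37 Å and B3-H3 at 1.29 Å at the transition state. For scale, the breaking bonds start from H4-N4 measuring 1.05 Å at the reactant end of the path and B3-H3 measuring 1.23 Å. The forming bonds end at H4-N1 measuring 1.02 Å at the product end of the path and H3-C8 measuring 1.11 Å.

Now the progress of each bond. By bond order is meant the Wiberg bond order in the IAO basis, by charge the IAO charge, at B3LYP-D3(BJ)/def2-SVP. For H4, H4-N4 has made 53% of its change in bond order at the transition state, and H4-N1 has made 51% of its change in bond order. For H3, B3-H3 has made 21% of its change in bond order, and H3-C8 has made 18% of its change in bond order. Which hydrogen moves ahead? Along the path B3-H3 lags behind H4-N4, and along the path H4-N1 changes before H3-C8. Where does the top lie between the two ends? The four forming and breaking bonds have made 36% of their change in bond order on average at the transition state, and the saddle point is early.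

Energies next. What follows is electronic energy at ωB97X-D/def2-SVP on geometries from B3LYP-D3(BJ)/def2-SVP in the gas phase, with each barrier counted from the complex of the two partners, wherever nothing else is named. Which orbital pairing between the partners sits closer? The gap from the HOMO of partner A to the LUMO of partner B at B3LYP-D3(BJ)/def2-SVP, 6.9 eV, is larger than the gap from the HOMO of partner B to the LUMO of partner A at B3LYP-D3(BJ)/def2-SVP, 6.0 eV. And the price of reaching the transition-state shape? The electronic distortion energy of partner B at B3LYP-D3(BJ)/def2-SVP in the gas phase, 3.4 kcal/mol, is smaller than that of partner A, 35.6 kcal/mol. The calculation sets against this an electronic interaction energy of -36.7 kcal/mol between the two distorted partners at the transition state at B3LYP-D3(BJ)/def2-SVP in the gas phase.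

How high is the step, then? The calculation arrives at a 19.1 kcal/mol barrier in electronic energy above the complex of the two partners at ωB97X-D/def2-SVP//B3LYP-D3(BJ)/def2-SVP in the gas phase. And where does the step end? It closes with a reaction energy of -29.3 kcal/mol in electronic energy between the minima at the two ends of the path at ωB97X-D/def2-SVP//B3LYP-D3(BJ)/def2-SVP in the gas phase.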